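The 2-pyridyl member: `Cl[B:3](Cl)[CH2:1]/[CH:9]=[CH:8]/c1ccccn1>>Cl[B:3](Cl)[C@@H:8](c1ccccn1)[CH:9]=[CH2:1]`. The trimethylsilyl member: `C[Si](C)(C)/[CH:8]=[CH:9]/[CH2:1][B:3](Cl)Cl>>C[Si](C)(C)[C@H:8]([CH:9]=[CH2:1])[B:3](Cl)Cl`. The pair shown is made of two reactions of a single class: from left to right as drawn, a 1,3-borotropic shift of an allylboron compound each time.

Both reactions share the same core: a three-carbon chain, C1, C9 and C8, and a boron atom, B3, that carries two chlorines. On the left-hand side of each, B3 stands on C1, a methylene carbon at one end of the chain, and C8 at the other end is an alkene carbon. On the right-hand side, B3 stands on C8, and C8 carries a vinyl unit made of C9 and C1. The bond changes are the same in both members: B3-C8 forms, B3-C1 breaks, C9-C8 drops to a single bond and C1-C9 rises to a double bond. C8 is drawn as a stereocentre on the right-hand side. The one group changed from one member to the other is the group on C8. In the 2-pyridyl member it is a six-membered ring with one nitrogen, joined to C8 through the ring carbon next to that nitrogen. In the trimethylsilyl member it is a silicon atom carrying three methyl groups, joined to C8 directly. On both sides of both reactions this group stands on C8 itself, an atom whose bonds change: at the chain end opposite B3 on the left-hand side, and on the same carbon as B3 on the right-hand side.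

In the solvent model no structure is relaxed again: reactants and products stand as optimised in the gas phase; right-hand side less left-hand side, taken between the reactant and the product, each at its lowest located minimum: that is either member's reaction energy; the four reaction energies are electronic energies, computed at B3LYP-D3(BJ)/def2-SVP; which member has the lower, that is the more negative, reaction energy is said only for differences above 1.0 kcal/mol. The 2-pyridyl member has a reaction energy of 6.3 kcal/mol in the gas phase, the trimethylsilyl member one of -5.6 kcal/mol: the trimethylsilyl member is lower in reaction energy by 11.9 kcal/mol. Taken in a conductor-like polarizable continuum model of toluene, the reaction energy is 6.4 kcal/mol in the 2-pyridyl member's case and -5.8 kcal/mol in the trimethylsilyl member's; the trimethylsilyl member's reaction energy is the lower of the two, by 12.2 kcal/mol. The difference, the trimethylsilyl member's reaction energy less the 2-pyridyl member's, is itself a reaction energy: that of a formal exchange, the trimethylsilyl member's reaction run forwards and the 2-pyridyl member's run backwards. The step from the gas phase to the conductor-like model of toluene changes the reaction energy of the 2-pyridyl member by +0.1 kcal/mol and that of the trimethylsilyl member by -0.2 kcal/mol; that takes the difference from -11.9 kcal/mol to -12.2 kcal/mol: a change of 0.3 kcal/mol. For 88 pairs from 89 reactions of the class, this change of medium shifts a reaction energy by 0.2 kcal/mol and the difference within a pair by 0.2 kcal/mol, median sizes; in eight pairs out of ten the difference changes by at most 0.4 kcal/mol; a lower member is named in the gas phase in 69 pairs; in the conductor-like model of toluene that member stays lower in 69, gives way in none, and the call is too close in none; this pair is part of that count. Looking ahead to the next pair of this class, the difference in the conductor-like model of toluene can be put equal to the one in the gas phase, a rule that is off by 0.4 kcal/mol or less eight times out of ten; of the 69 ranked pairs the ranking survives in 69; in this class one reaction energy alone shifts no more than a difference changes: 0.2 kcal/mol against 0.2 kcal/mol in the median; whether the continuum model is right in itself, these counts do not say. In this pair the difference changes by 0.3 kcal/mol, within the rule's 0.4 kcal/mol; in the gas phase as in the conductor-like model of toluene, the lower reaction energy belongs to the trimethylsilyl member.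

How often such an estimate holds was counted on some computed cases of the class; for further cases it may hold less often.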